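The question: which number is "the barrier" of the step `FC(F)(F)[C:3](=[O:6])[CH-:8][N+:7]#[C:1]c1ccc(Br)cc1>>FC(F)(F)[c:3]1[o:6][c:1](-c2ccc(Br)cc2)[n:7][cH:8]1`, when one saddle point can be quoted as several numbers?

One bond has to be made, C1-O6, and the drawing marks none as broken. In the reactant, O6 is the carbonyl oxygen on C3, which also bears the trifluoromethyl group. C3 is joined to C8, the carbon with the formal negative charge. C8 is joined to N7, which has the formal positive charge and a triple bond to C1, and C1 bears the bromophenyl group. As C1-O6 forms, C3-O6 drops to a single bond and C8-C3 rises to a double bond. C1-N7, triple in the reactant, becomes a bond of the new ring. The product is a neutral five-membered ring, with the trifluoromethyl group on C3 and the bromophenyl group on C1.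

As drawn, from left to right, this step is a ring closure of a C-acyl nitrile ylide to an oxazole.

Three things are open. How high is the saddle point between these two structures? How does its height read in each kind of energy? From where is it counted?

The answer needs a convention: the setting, unless another is named: electronic energy, ωB97M-V/def2-TZVP//B3LYP-D3(BJ)/def2-SVP, the gas phase, with a barrier measured from the reactant at its lowest located minimum. Counted this way, the step has a 0.7 kcal/mol barrier at ωB97M-V/def2-TZVP//B3LYP-D3(BJ)/def2-SVP in the gas phase, in electronic energy, above the reactant at its lowest located minimum.

Each further kind of energy gets its own entry. Zero-point energy comes next, with a 0.6 kcal/mol barrier at ωB97M-V/def2-TZVP//B3LYP-D3(BJ)/def2-SVP in the gas phase, in electronic energy with zero-point energy, above the reactant at its lowest located minimum. The enthalpy of activation is the difference in enthalpy between the saddle point and the reactant, each with its zero-point and thermal energy included. For this kind the calculation reports a 0.0 kcal/mol barrier at ωB97M-V/def2-TZVP//B3LYP-D3(BJ)/def2-SVP in the gas phase, in enthalpy, above the reactant at its lowest located minimum. The harmonic treatment of free energy brings a 1.7 kcal/mol barrier at ωB97M-V/def2-TZVP//B3LYP-D3(BJ)/def2-SVP in the gas phase, in free energy (harmonic, 1 atm), above the reactant at its lowest located minimum. The treatment of low modes is the next choice, and it brings a 1.3 kcal/mol barrier at ωB97M-V/def2-TZVP//B3LYP-D3(BJ)/def2-SVP in the gas phase, in free energy (low modes after Grimme, 1 atm), above the reactant at its lowest located minimum. The standard state is the last choice. The harmonic treatment then has a 1.7 kcal/mol barrier at ωB97M-V/def2-TZVP//B3LYP-D3(BJ)/def2-SVP in the gas phase, in free energy (harmonic, 1 M), above the reactant at its lowest located minimum. With the low modes treated as before, the entry is a 1.3 kcal/mol barrier at ωB97M-V/def2-TZVP//B3LYP-D3(BJ)/def2-SVP in the gas phase, in free energy (low modes after Grimme, 1 M), above the reactant at its lowest located minimum.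

That leaves the starting point of the count. The step has a single reactant, so no complex of two partners enters the question. The minimum at the reactant end of the path is a starting point of its own, and the count from there gives a 0.7 kcal/mol barrier at ωB97M-V/def2-TZVP//B3LYP-D3(BJ)/def2-SVP in the gas phase, in electronic energy, above the minimum at the reactant end of the path.

The path ends at the ring. The step has a reaction energy of -39.3 kcal/mol at B3LYP-D3(BJ)/def2-SVP in the gas phase, in electronic energy, between the minima at the two ends of the path. It also has a reaction energy of -47.6 kcal/mol at ωB97M-V/def2-TZVP//B3LYP-D3(BJ)/def2-SVP in the gas phase, in electronic energy, between the minima at the two ends of the path.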